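The drawing `c1ccc(-[c:4]2nc[cH:7][n:1][n:5]2)cc1.N#C[C:9]#[C:8]C#N>>N#C[c:9]1[c:4](-c2ccccc2)nc[cH:7][c:8]1C#N.[N:1]#[N:5]` puts a phenyl group on C4 of the ring on the left and a hydrogen on C7, with C4 bonded to N5, C7 bonded to N1, and N5 and N1 bonded to each other; on the alkyne, C9 and C8 each carry a cyano group. As drawn, from left to right, this step is a Diels-Alder reaction of a triazine or pyridazine with an alkyne in which dinitrogen leaves in the same kinetic step. From the saddle point the path followed at this level leads down to the aromatic ring and dinitrogen and passes the bicyclic adduct's geometry without stopping at a minimum.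

The left side holds two molecules. The triazine `c1ccc(-[c:4]2nc[cH:7][n:1][n:5]2)cc1` has a six-membered ring of three nitrogens and three carbons, and the alkyne `N#C[C:9]#[C:8]C#N` has four carbons and two nitrogens in all. The right side also holds two molecules: `N#C[c:8]1[cH:7]cn[c:4](-c2ccccc2)[c:9]1C#N` is a pyridine, with a six-membered ring of one nitrogen and five carbons, and `[N:1]#[N:5]` is dinitrogen. Two bonds are new on the right: C4-C9 forms and C7-C8 forms. Two are gone: C4-N5 breaks and N1-C7 breaks. N1 and N5 are the two atoms of the dinitrogen, joined there by a triple bond, and the alkyne's C8-C9 triple bond becomes an aromatic ring bond. The new ring runs from C4 to C9, on to C8 and C7, then through an unlabelled carbon and an unlabelled nitrogen back to C4. In that ring the phenyl-bearing C4 has the cyano-bearing C9 as its neighbour, and the hydrogen-bearing C7 has the cyano-bearing C8 as its neighbour.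

By reaction energy is meant the difference between the separate, relaxed molecules of the two sides; only the level of the energy changes: the geometries are those of B3LYP-D3(BJ)/def2-SVP; the comparison is of electronic energies in the gas phase. This step's reaction energy reads -86.7 kcal/mol at B3LYP/def2-SVP and -92.1 kcal/mol at B3LYP-D3(BJ)/def2-SVP, a shift of -5.4 kcal/mol. In this class, with 156 steps counted, shifts run from -5.6 kcal/mol to -2.8 kcal/mol in eight cases of ten, with a median of -3.9 kcal/mol; this step is among those counted and lies inside that span. As to a further step of the class, its reaction energy at B3LYP/def2-SVP less 3.9 kcal/mol stands for the one at B3LYP-D3(BJ)/def2-SVP, with a margin of 1.7 kcal/mol, as far as that span reaches from the median; the margin is on the shift between the two levels alone, not on how accurate either level is. Worked on this step, -86.7 kcal/mol less 3.9 kcal/mol makes -90.6 kcal/mol; at B3LYP-D3(BJ)/def2-SVP the calculation gives -92.1 kcal/mol, 1.5 kcal/mol away, inside the margin. On the same geometries the more reliable ωB97M-V/def2-TZVP gives this step a reaction energy of -101.4 kcal/mol.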